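`C[Si](C)(C)[C:8]1=[CH:7][CH2:2][C:1](=O)[O:3][C@@H:5]1C`

Groups first, straight off the drawing. A trimethylsilyl group sits on C8, and C8 is joined by the ring double bond to C7, which carries one hydrogen. Next along the ring comes C2, a methylene carbon with two hydrogens and no other group. C2 is bonded to the carbonyl carbon C1, which holds the carbonyl oxygen and the ring oxygen O3. O3 is bonded to C5, and C5 carries a methyl group and a hydrogen. It is the one stereocentre in the molecule, and its bond to C8 closes the ring.

The whole reactant is `C[Si](C)(C)[C:8]1=[CH:7][CH2:2][C:1](=O)[O:3][C@@H:5]1C`. Its ring has six atoms, five carbons and one oxygen, with the ester link built into it.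

The reaction as drawn is `C[Si](C)(C)[C:8]1=[CH:7][CH2:2][C:1](=O)[O:3][C@@H:5]1C>>C[Si](C)(C)/[C:8](=[CH:5]\C)[CH:7]=[CH2:2].O=[C:1]=[O:3]`. One ring goes in and two molecules come out. C2-C1 breaks, and C5-O3 breaks. C2-C7 rises to a double bond, C8-C5 rises to a double bond, and O3-C1 rises to a double bond. C7-C8 drops to a single bond.

The products are the diene `[CH2:2]=[CH:7]/[C:8](=[CH:5]/C)[Si](C)(C)C` and carbon dioxide `O=[C:1]=[O:3]`. The carbon dioxide holds C1, O3 and the old carbonyl oxygen. The diene keeps the four-carbon chain C2, C7, C8, C5. C2 is now its bare methylene end and C7 still has its one hydrogen. C8 is an inner diene carbon and still carries the trimethylsilyl group. C5 is the other end, with its methyl group and hydrogen, and it is no longer a stereocentre. As drawn, the trimethylsilyl group and the methyl group stand on the same side of the double bond between C8 and C5.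

A card of this reaction's class is counted over 55 reactions that we have computed ourselves, each with a path that joins its two ends; each is, as drawn, a retro-hetero-Diels-Alder loss of carbon dioxide from a 3,6-dihydro-2-pyranone to a diene; all of them are computed here along the path that forms the new stereogenic double bond in the (Z) form, and start from a 3,6-dihydro-2-pyranone with groups at position 6 and on the double bond. At ωB97M-V/def2-TZVP//B3LYP-D3(BJ)/def2-SVP in the gas phase, all energies are electronic; a barrier counts from the minimum at the reactant end of the path. The card's barriers have a median of 46.4 kcal/mol; eight of ten lie between 42.1 kcal/mol and 50.2 kcal/mol. The card's test on itself: each member is left out in turn and given the median of the others; the mean absolute error is 2.9 kcal/mol, and 31% of the estimates lie within two kcal/mol. Left out in its turn, this reaction is given 46.5 kcal/mol. Calculated, the barrier is 41.5 kcal/mol. Against the card's middle eight tenths this barrier lies under the span's lower end. The estimate missed by 5.0 kcal/mol, too high; that is larger than the card's mean error of 2.9 kcal/mol. At the saddle point, for C2-C1 the card's middle eight tenths run from 1.72 Å to 1.79 Å, the card's estimate is 1.76 Å, the calculated length 1.78 Å; for C5-O3 the card's middle eight tenths run from 2.19 Å to 2.29 Å, the card's estimate is 2.25 Å, the calculated length 2.24 Å. As judged by how far its bonds have changed, the saddle point is central.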